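Start with the groups on the reacting carbons, as this drawing has them: `O=c1o[cH:3][cH:7][cH:6][cH:9]1.COB(OC)/[CH:4]=[CH:1]/C>>COB(OC)[C@@H:4]1[C@H:9]2C(=O)O[C@H:3]([CH:7]=[CH:6]2)[C@H:1]1C`. The step drawn here, read from left to right, is a Diels-Alder reaction of a 2-pyrone with an alkene.

On the left, `O=c1[cH:9][cH:6][cH:7][cH:3]o1` is a six-membered unsaturated lactone: a ring of five carbons and one oxygen, with a carbonyl group on one of the carbons. In the pyrone, C3 carries the ring oxygen and one hydrogen, and C9 carries the carbonyl carbon and one hydrogen. C7 and C6 lie between them, each with one hydrogen. Its partner, `C/[CH:1]=[CH:4]/B(OC)OC`, is an alkene whose two alkene carbons are C4 and C1. C4 carries one hydrogen and a boron atom with two methoxy groups on it. C1 carries one hydrogen and a methyl group. On the right, `COB(OC)[C@H:4]1[C@H:1](C)[C@H:3]2[CH:7]=[CH:6][C@@H:9]1C(=O)O2` is a single molecule holding every atom of the two on the left, a bridged bicyclic lactone. Two bonds form, C9-C4 and C3-C1, and no bond breaks. C9-C4 joins the carbon beside the carbonyl group to the boron-bearing carbon, and C3-C1 joins the carbon beside the ring oxygen to the methyl-bearing carbon. C4-C1 drops to a single bond. C9-C6 and C7-C3 each drop to a single bond, and C6-C7 rises to a double bond. C3 and C9 are the bridgeheads of the product, linked by three bridges: C7 and C6; C1 and C4; and the ring oxygen with the carbonyl carbon. The product is drawn with a defined configuration at C1, C3, C4 and C9.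

Both levels are run on one set of geometries, from B3LYP-D3(BJ)/def2-SVP; electronic energies in the gas phase are used throughout; by reaction energy is meant the difference between the separate, relaxed molecules of the two sides. The reaction energy of this step is -22.8 kcal/mol at B3LYP-D3(BJ)/def2-SVP, -27.6 kcal/mol at ωB97M-V/def2-TZVP, a shift of -4.8 kcal/mol. Within the class, over 317 counted steps, the median shift is -5.2 kcal/mol and eight of ten fall between -6.4 kcal/mol and -4.2 kcal/mol; among those counted, this step lies inside that span. For a further step in this class, take 5.2 kcal/mol off its reaction energy at B3LYP-D3(BJ)/def2-SVP to estimate the one at ωB97M-V/def2-TZVP, give or take 1.2 kcal/mol, that span's farthest reach from its median; it is the shift's spread that the margin measures: how near either level comes to the true value is another matter. For this step the rule yields -22.8 kcal/mol less 5.2 kcal/mol, that is -28.0 kcal/mol; the value computed at ωB97M-V/def2-TZVP is -27.6 kcal/mol; 0.4 kcal/mol apart, inside the margin.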